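`CCc1ccc[c:5](-[c:9]2[n:6][o:3][c:4](=O)[o:1]2)c1`

A benzene ring carrying an ethyl group meta to C5 is bonded through C5 to C9 of a five-membered ring in the step drawn as `CCc1ccc[c:5](-[c:9]2[n:6][o:3][c:4](=O)[o:1]2)c1>>CCc1ccc[c:5]([N:6]=[C:9]=[O:1])c1.O=[C:4]=[O:3]`. The step drawn here, read from left to right, is a loss of carbon dioxide from a dioxazolone to an isocyanate (the Lossen type). The ring of the reactant runs C9, N6, O3, C4, O1 and back to C9: two carbons, two oxygens and one nitrogen. C4 bears a carbonyl oxygen outside the ring in addition to its ring partners O3 and O1. C9 bears the aryl carbon C5 in addition to its ring partners N6 and O1. N6 carries no substituent, and its neighbours in the reactant are C9 and O3. Two separate molecules stand on the product side. The isocyanate has the chain C5, N6, C9, O1, with O1 as its terminal oxygen. Carbon dioxide has C4 between O3 and the former carbonyl oxygen. The new bond is C5-N6: C5 passes from C9 to N6, and C5-C9 is lost. N6-O3 breaks and C4-O1 breaks, and both of these lie in the ring. O3-C4 rises to a double bond, and C9-O1 rises to a double bond. Both levels are run on one set of geometries, from B3LYP-D3(BJ)/def2-SVP; reaction energies are differences between the separate, relaxed molecules of the two sides; all energies are electronic energies in the gas phase. From B3LYP/def2-SVP to B3LYP-D3(BJ)/def2-SVP this step's reaction energy goes from -44.2 kcal/mol to -40.7 kcal/mol; that is a shift of +3.5 kcal/mol. Among the 256 steps counted for this class, the median shift is +3.5 kcal/mol and eight of ten fall between +3.2 kcal/mol and +4.2 kcal/mol; among those counted, this step lies inside that span. As to a further step of the class, the estimate of the reaction energy at B3LYP-D3(BJ)/def2-SVP is the value at B3LYP/def2-SVP plus 3.5 kcal/mol; the margin is 0.7 kcal/mol (how far the span above reaches from its median); such a margin covers the move from one level to the other and says nothing of the error left at the second. Worked on this step, -44.2 kcal/mol plus 3.5 kcal/mol makes -40.7 kcal/mol: the value at B3LYP-D3(BJ)/def2-SVP, to the tenth.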